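In `COC(=O)[C:6](C#N)=[N+:7]=[N-:2].C[CH:9]=[S:1]>>COC(=O)[C@:6]1(C#N)[N:7]=[N:2][C@@H:9](C)[S:1]1`, two bonds have to form, C6-S1 and N2-C9. S1-C9 drops to a single bond, and C6-N7 drops to a single bond. As drawn, from left to right, this step is a 1,3-dipolar cycloaddition of a diazo compound to a thiocarbonyl group. Partner A is `COC(=O)[C:6](C#N)=[N+:7]=[N-:2]`, which bears N2, C6 and N7, and partner B is `C[CH:9]=[S:1]`, which bears S1 and C9. The ester group and the cyano group both sit on C6, while C9 carries the methyl group and a hydrogen. The drawn product closes a five-membered ring of C6, N7, N2, C9 and S1, with N7 and N2 joined by a double bond.

The drawing leaves several matters open. How far has each new bond come at the transition state, and what has become of the bonds already present? Which partner gives up charge to the other? How high is the barrier, what does it cost to bend each partner into shape, and where does the step end?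

Begin with the geometry. The optimised saddle point has 2.46 Å for C6-S1 and 2.08 Å for N2-C9 at the transition state. The product end of the path, for comparison, has C6-S1 measuring 1.85 Å at the product end of the path and N2-C9 measuring 1.47 Å. How far do these distances go in bond order? Charges are IAO charges and bond orders are Wiberg bond orders in the IAO basis, at B3LYP-D3(BJ)/def2-SVP. The bond order of N2-C9 at the transition state, 0.40, is larger than that of C6-S1, 0.32, and the two forming bonds have made 37% of their change in bond order on average at the transition state. Of the bonds already present, the same structure carries a C6-N7 bond order of 1.21, an S1-C9 bond order of 1.49 and an N7-N2 bond order of 2.28. The calculation assigns this point a synchronicity of 0.93 at the transition state, and the path has a single stage. The transition state is early.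

Turning to electrons, which way does charge pass between the partners? Partner A has given up 0.05 e of charge at the transition state, and partner B has taken up 0.05 e of charge at the transition state.

Energies come next. The setting, unless another is named: electronic energy, ωB97M-V/def2-TZVP//B3LYP-D3(BJ)/def2-SVP, the gas phase, with a barrier measured from the separated molecules. How high is the climb? The calculation gives a barrier of 12.4 kcal/mol above the separated molecules, in electronic energy at ωB97M-V/def2-TZVP//B3LYP-D3(BJ)/def2-SVP in the gas phase. And the cost of reshaping each partner? The electronic distortion energy of partner B at B3LYP-D3(BJ)/def2-SVP in the gas phase, 6.1 kcal/mol, is smaller than that of partner A, 20.0 kcal/mol. The 20.0 kcal/mol of electronic energy to distort partner A, the 6.1 kcal/mol of electronic energy to distort partner B and the electronic interaction energy of -18.6 kcal/mol between them add up to the barrier of 7.5 kcal/mol in electronic energy above the separated molecules at B3LYP-D3(BJ)/def2-SVP in the gas phase. Where does the step end? It closes with a reaction energy that comes to -24.6 kcal/mol between the separate, relaxed molecules of the two sides, in electronic energy at ωB97M-V/def2-TZVP//B3LYP-D3(BJ)/def2-SVP in the gas phase.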